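`[N-:2]=[N+:7]=[O:9].C1CCC([C:1]2=[CH:6]CCC2)C1`

Let us begin with the ring of five atoms in which the bonds change: N2, N7 and O9 on one side, C1 and C6 on the other. On the board we write the whole reaction as `[N-:2]=[N+:7]=[O:9].C1CCC([C:1]2=[CH:6]CCC2)C1>>C1CCC([C@@:1]23CCC[C@@H:6]2[O:9][N:7]=[N:2]3)C1`. The step drawn here, read from left to right, is a 1,3-dipolar cycloaddition of nitrous oxide to an alkene.

Let us read the species in turn, slowly. One partner is `[N-:2]=[N+:7]=[O:9]`, a chain of three atoms with N7 in the middle. N2 stands at one end and carries the formal negative charge, N7 carries the formal positive charge, and O9 stands at the other end. The other partner is `C1CCC([C:1]2=[CH:6]CCC2)C1`, a five-membered carbon ring with its double bond between C1 and C6. C1 carries another five-membered carbon ring as its substituent, and C6 carries one hydrogen.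

Now the right-hand side, `C1CCC([C@@:1]23CCC[C@@H:6]2[O:9][N:7]=[N:2]3)C1`. Here we can walk round a new five-membered ring, from C1 to N2, on to N7 and O9, then to C6 and back to C1. This ring shares the edge between C1 and C6 with the old carbon ring. C1 now has four neighbours, namely three carbons and N2, and keeps its substituent ring. C6 also has four neighbours: C1, a ring carbon, O9 and its hydrogen. Two bonds form, O9-C6 and N2-C1. As drawn, C6-C1 drops to a single bond. O9-N7 drops to a single bond as well.

We need a common language for the numbers. The level is B3LYP-D3(BJ)/def2-SVP in the gas phase, the energies are given in electronic energy and a barrier is counted from the complex of the two partners, unless something else is named. The bond orders are of Wiberg's kind, in the IAO basis and the charges are IAO charges.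

We put our eyes on two pairs of atoms, O9 with C6 and N2 with C1. The point at 5% of the stretch of the path in which the bonds change has an electronic energy at B3LYP-D3(BJ)/def2-SVP in the gas phase of 16.0 kcal/mol above the complex of the two partners, with 2.45 Å for O9-C6 (bond order 0.06), 2.42 Å for N2-C1 (0.07).

Where does the transition state lie? The transition state lies at 42% of the stretch of the path in which the bonds change.

How high is it? The calculation finds a 25.7 kcal/mol barrier at B3LYP-D3(BJ)/def2-SVP in the gas phase, in electronic energy, above the complex of the two partners. Beside it we place a 29.9 kcal/mol barrier at ωB97M-V/def2-TZVP//B3LYP-D3(BJ)/def2-SVP in the gas phase, in electronic energy, above the complex of the two partners.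

How far have the bond changes come at that saddle point? Judged by how far the bond changes have come at the transition state, 38% on average (under 40% early, over 60% late), the transition state is early; the per cent of the stretch says where it lies on the way, which is another measure.

The path has a single stage.

We return to the same two pairs, which by now we can call the new bonds O9-C6 and N2-C1. The point at 74% of the stretch of the path in which the bonds change has an electronic energy at B3LYP-D3(BJ)/def2-SVP in the gas phase of 14.1 kcal/mol above the complex of the two partners, with 1.81 Å for O9-C6 (bond order 0.65), 1.73 Å for N2-C1 (0.77).

From the point at 74% of that stretch the energy has 22.4 kcal/mol yet to fall to the minimum at the product end of the path. The step as drawn carries a reaction energy of -8.3 kcal/mol at B3LYP-D3(BJ)/def2-SVP in the gas phase, in electronic energy, between the minima at the two ends of the path.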